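The forecaster saw the structures and the bonds that change; it saw no number of the calculation. The step in front of it was `[CH2:1]=[N+:2]=[N-:9].C[C:6]#[C:8]c1ccccn1>>C[C:6]1=[C:8](c2ccccn2)[N:9]=[N:2][CH2:1]1`.

The step drawn here, read from left to right, is a 1,3-dipolar cycloaddition of a diazo compound to an alkyne.

Partner A is `[CH2:1]=[N+:2]=[N-:9]`, which bears C1, N2 and N9, and partner B is `C[C:6]#[C:8]c1ccccn1`, which bears C6 and C8.

Which atoms meet? C1, the methylene end of partner A, joins C6, the alkyne carbon that bears the methyl group. N9, the terminal nitrogen, joins C8, the alkyne carbon that bears the pyridine ring. The new bonds C1-C6 and N9-C8 close a ring of five atoms, with N2 between C1 and N9. C1-N2 drops to a single bond, and the triple bond between C6 and C8 is drawn double in the product.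

How high should the barrier be? The forecaster expected the pyridine ring to bring the barrier down and the methyl group on C6 to push it up. It judged that the loss of translational and rotational entropy in a two-molecule step would add a penalty to the free energy.

Which new bond should be the shorter at the saddle point? The forecaster reasoned that the carbon end of the dipole was the better nucleophile, so C1-C6 should be the more advanced bond. It expected N9-C8 to be noticeably longer.

Where on the path should the saddle point lie? The forecaster expected a slightly bent alkyne and new bonds still long against their final values, so the transition state should fall on the early side.

Now to the calculation. The optimised saddle point has a single imaginary frequency of 449i cm-1, and its reacting atoms form a ring of five atoms.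

What are the two distances? The optimised structure holds the two carbons at a C1-C6 distance of 2.16 Å at the transition state. The forecast of 2.20 Å for C1-C6 proved 0.04 Å too long, which counts as a hit. The nitrogen end sits at an N9-C8 distance of 2.48 Å. The forecast of 2.50 Å for N9-C8 proved 0.02 Å too long, which counts as a hit. The product end of the path has a C1-C6 distance of 1.49 Å at the product end of the path and an N9-C8 distance of 1.43 Å.

The bonds themselves come next. Bond orders are Wiberg bond orders in the IAO basis, at B3LYP-D3(BJ)/def2-SVP. The new bonds have reached a bond order of 0.34 for C1-C6 at the transition state and a bond order of 0.19 for N9-C8. The bonds of the two partners stand at a bond order of 1.30 for C1-N2, a bond order of 2.45 for C6-C8 and a bond order of 2.33 for N2-N9. C1-C6 has covered 33% of the way to its product bond order, and N9-C8 has covered 18% of the way to its product bond order. On average the two forming bonds stand at 26% of their change in bond order. The blind forecast that the transition state would be early holds: the saddle point is early.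

What remains is the energy of the step. What follows is free energy (low modes after Grimme, 1 M) at ωB97M-V/def2-TZVP on geometries from B3LYP-D3(BJ)/def2-SVP in the gas phase, with each barrier counted from the separated molecules, wherever nothing else is named. Between the frontier orbitals, the gap from the HOMO of partner A to the LUMO of partner B at B3LYP-D3(BJ)/def2-SVP, 4.9 eV, and the gap from the HOMO of partner B to the LUMO of partner A at B3LYP-D3(BJ)/def2-SVP, 5.1 eV, are about the same.

How is the climb built up on the electronic surface? The 15.4 kcal/mol of electronic energy to distort partner A, the 10.7 kcal/mol of electronic energy to distort partner B and the electronic interaction energy of -11.6 kcal/mol between them add up to the barrier of 14.5 kcal/mol in electronic energy above the separated molecules at B3LYP-D3(BJ)/def2-SVP in the gas phase.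

For the whole step, the calculation gives a -42.6 kcal/mol reaction energy between the separate, relaxed molecules of the two sides, in free energy (low modes after Grimme, 1 M) at ωB97M-V/def2-TZVP//B3LYP-D3(BJ)/def2-SVP in the gas phase.

The climb to the saddle point comes out as a 29.4 kcal/mol barrier above the separated molecules, in free energy (low modes after Grimme, 1 M) at ωB97M-V/def2-TZVP//B3LYP-D3(BJ)/def2-SVP in the gas phase. The blind forecast of 27.0 kcal/mol for the barrier in free energy (low modes after Grimme, 1 M) above the separated molecules at ωB97M-V/def2-TZVP//B3LYP-D3(BJ)/def2-SVP in the gas phase proved 2.4 kcal/mol too low.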